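Start with what the drawing of `[CH2:5]=[CH:9][CH2:13][O:4][c:8]1[cH:10][cH:12][cH:7][c:2](CC)[cH:1]1` shows. A benzene ring carries an allyl ether at C8 and an ethyl group at C2, with C1 as the ring carbon between them. On the other side of C8 sits C10, which bears only a hydrogen. The ether oxygen O4 is tied to the methylene C13, then comes C9, then the terminal methylene C5.

In the product `[CH2:13]=[CH:9][CH2:5][C@H:10]1[CH:12]=[CH:7][C:2](CC)=[CH:1][C:8]1=[O:4]` the allyl chain has moved from oxygen to carbon and has turned end for end. The bond C10-C5 forms and the bond O4-C13 breaks. C8-O4 rises to a double bond, a ketone. C13-C9 rises to a double bond, while C9-C5 drops to a single bond. C10 now carries four single bonds and is a stereocentre, and the six-membered carbon ring is drawn as a cyclohexadienone. At the transition state the atoms O4, C13, C9, C5, C10 and C8 make a ring of six in a chair shape, and the bonds C10-C12, C12-C7, C7-C2 and C2-C1 lie outside it.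

How high is the climb to that saddle point? And does the answer depend on which kind of energy is quoted, and on where the count begins?

A convention comes in here: the level is ωB97M-V/def2-TZVP//B3LYP-D3(BJ)/def2-SVP in the gas phase and the energies are given in electronic energy, unless something else is named; a barrier is counted from the reactant at its lowest located minimum. On that footing the calculation finds a barrier of 39.4 kcal/mol in electronic energy above the reactant at its lowest located minimum at ωB97M-V/def2-TZVP//B3LYP-D3(BJ)/def2-SVP in the gas phase.

Now the kinds of energy, one after another. With the vibrations at rest counted in, going from electronic energy to electronic energy with zero-point energy at B3LYP-D3(BJ)/def2-SVP in the gas phase lowers the barrier, counted from the reactant at its lowest located minimum, by 1.4 kcal/mol. The next quantity to quote is a barrier of 37.7 kcal/mol in enthalpy above the reactant at its lowest located minimum at ωB97M-V/def2-TZVP//B3LYP-D3(BJ)/def2-SVP in the gas phase. The number a chemist usually wants comes out as a barrier of 39.3 kcal/mol in free energy (harmonic, 1 atm) above the reactant at its lowest located minimum at ωB97M-V/def2-TZVP//B3LYP-D3(BJ)/def2-SVP in the gas phase. How are the soft vibrations handled? With the other treatment, going from electronic energy to free energy (low modes after Grimme, 1 atm) at B3LYP-D3(BJ)/def2-SVP in the gas phase moves the barrier, counted from the reactant at its lowest located minimum, by 0.6 kcal/mol, which counts as about the same.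

Then the standard state. For dissolved species a free energy is conventionally referred to a concentration of one mole per litre in place of a gas at one atmosphere. For this single reactant molecule, going from electronic energy to free energy (harmonic, 1 M) at B3LYP-D3(BJ)/def2-SVP in the gas phase moves the barrier, counted from the reactant at its lowest located minimum, by 0.1 kcal/mol, which counts as about the same.

That leaves the starting point of the count. Following the path back from the saddle point leads to a minimum of its own, and from there the computed figure is a barrier of 39.4 kcal/mol in electronic energy above the minimum at the reactant end of the path at ωB97M-V/def2-TZVP//B3LYP-D3(BJ)/def2-SVP in the gas phase.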